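The forecaster had the drawn structures, the list of bonds that change, the method and the question. It had no geometry, no energy and no bond order from any calculation. What the drawings show is quickly told. A four-carbon chain with two double bonds and a methyl group at one end meets an alkene that carries a methyl group and a nitro group on the same carbon: `C/[CH:1]=[CH:3]/[CH:2]=[CH2:7].C[C:4]([N+](=O)[O-])=[CH2:9]>>C[C@H:1]1[CH:3]=[CH:2][CH2:7][CH2:9][C@@:4]1(C)[N+](=O)[O-]`. To name the two, partner A is `[CH2:7]=[CH:2]/[CH:3]=[CH:1]/C`, which bears C1, C2, C3 and C7, and partner B is `[CH2:9]=[C:4](C)[N+](=O)[O-]`, which bears C4 and C9. C7 is the bare methylene end of the chain and C1 is the end that bears the methyl group. C9 is the methylene end of the alkene, and C4 bears both the methyl and the nitro group. Two new bonds are needed, C7-C9 forms and C1-C4 forms, so a six-membered carbon ring closes in the product. In the drawing C2-C3 rises to a double bond. C7-C2 drops to a single bond, C3-C1 drops to a single bond, and C9-C4 drops to a single bond as well.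

The forecaster reasoned that the nitro group pulls electron density out of the alkene, so that C9 would be the carbon the chain attacks. It reasoned that the methyl group on C1 pushes density toward the other end of the chain, so that C7 should be the richer terminus. On that pairing it expected the contact between C7 and C9 to be the tighter one at the saddle point. For C1 and C4 the forecaster thought of two substituted carbons having to make a quaternary centre, and it expected that distance to stay long. The forecaster argued that a transition state with one bond hardly started and the chain not much bent should come early on the path. For the barrier, the forecaster judged that the nitro group would make things cheaper than for a plain alkene. It expected that saving to be offset by the difficult meeting at C1 and C4, by the cost of curling the chain into the shape needed for ring closure and by the endo approach.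

Now to the optimised saddle point, where the reacting atoms form a ring of six atoms in the endo arrangement. The bond between the two methylene ends comes out with C7-C9 at 2.02 Å at the transition state. On that distance, the forecast of 2.15 Å for C7-C9 is 0.13 Å longer than the calculated value and counts as a hit. The other new bond, the one that builds the quaternary carbon, shows C1-C4 at 2.69 Å. The forecast of 2.70 Å for C1-C4 is 0.01 Å longer than the calculated value and counts as a hit.

Lengths alone do not tell how much bonding there is, and for that a convention is needed: by bond order is meant the Wiberg bond order in the IAO basis, by charge the IAO charge, at B3LYP-D3(BJ)/def2-SVP. Counted this way, C7-C9 stands at 48% of its change in bond order at the transition state, and C1-C4 stands at 18% of its change in bond order. For the pair as a whole, the two forming bonds have made 33% of their change in bond order on average. As to where the saddle point sits on the path, the blind forecast that the transition state would be early holds: the transition state is early.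

Electrons also move between the two molecules on the way up: partner A has given up 0.20 e of charge at the transition state, and partner B has taken up 0.20 e of charge at the transition state.

What remains is the height of the climb. One note on the energies: unless something else is named, an energy here is an electronic energy at ωB97M-V/def2-TZVP on geometries from B3LYP-D3(BJ)/def2-SVP in the gas phase, and a barrier is counted from the separated molecules. At the method used for the geometry itself, the calculation finds a barrier in electronic energy above the separated molecules at B3LYP-D3(BJ)/def2-SVP in the gas phase that comes to 7.4 kcal/mol. The single-point energies on the same geometries lead to a barrier in electronic energy above the separated molecules at ωB97M-V/def2-TZVP//B3LYP-D3(BJ)/def2-SVP in the gas phase that comes to 15.8 kcal/mol. Set against that value, the blind forecast of 17.0 kcal/mol for the barrier in electronic energy above the separated molecules at ωB97M-V/def2-TZVP//B3LYP-D3(BJ)/def2-SVP in the gas phase lies 1.2 kcal/mol over the calculated value and counts as a hit.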